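The trifluoromethyl member: `C[C:1]1=[C:3](Br)[C@@H:11]2[C:5](=O)[O:8][C@H:6]1[C:2](C(F)(F)F)=[CH:9]2>>O=[C:5]=[O:8].C[c:1]1[cH:6][c:2](C(F)(F)F)[cH:9][cH:11][c:3]1Br`

The methoxy member: `CO[C:2]1=[CH:9][C@H:11]2[C:5](=O)[O:8][C@@H:6]1[C:1](C)=[C:3]2Br>>CO[c:2]1[cH:9][cH:11][c:3](Br)[c:1](C)[cH:6]1.O=[C:5]=[O:8]`

One class holds both reactions shown: taken from left to right as drawn, either one is a retro-Diels-Alder loss of carbon dioxide from the bicyclic adduct of a 2-pyrone and an alkyne.

One change between the two structures: the group on C2 is a trifluoromethyl group in the trifluoromethyl member and a methoxy group, bound through its oxygen, in the methoxy member. The atom labels are the same in both, so one account covers both reactions.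

Left-hand side: one bicyclic molecule. Its six-membered carbon ring runs C1, C3, C11, C9, C2, C6, with double bonds C1-C3 and C9-C2. The link O8-C5 bridges C6 and C11, and C5 also carries a carbonyl oxygen.

Right-hand side: two molecules. Carbon dioxide holds C5, O8 and the carbonyl oxygen; the six ring carbons now make up a benzene ring.

Two bonds break: C11-C5 and C6-O8. No new bond joins atoms that were unbonded on the left. O8-C5 rises to a double bond. C11-C9, C11-C3, C2-C6 and C6-C1 gain double-bond character. C9-C2 and C3-C1, drawn double on the left, are bonds of the benzene ring on the right.

Where the group sits: on the left, on the alkene carbon C2, right next to C6, one end of the breaking C6-O8. C11 lies two bonds from C2, through C9. On the right, it sits on the ring carbon C2, between C6 and C9. So on both sides its carbon is an atom of C2-C6 and C9-C2.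

Right-hand side less left-hand side, taken between the separate, relaxed molecules of the two sides: that is either member's reaction energy; at neither level is a structure relaxed again: reactants and products stand as optimised at B3LYP-D3(BJ)/def2-SVP; lower means more negative or less positive, and a lower member is named only where the two differ by more than 1.0 kcal/mol; the four reaction energies are electronic energies, computed for the gas phase.

The trifluoromethyl member's reaction energy at M06-2X/def2-TZVP amounts to -46.3 kcal/mol, the methoxy member's to -43.9 kcal/mol; the trifluoromethyl member's reaction energy is the lower of the two, by 2.4 kcal/mol.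

At ωB97M-V/def2-TZVP the trifluoromethyl member shows a reaction energy of -43.4 kcal/mol, the methoxy member one of -41.1 kcal/mol; the trifluoromethyl member's reaction energy is the lower of the two, by 2.3 kcal/mol.

On paper, the methoxy member's reaction forwards and the trifluoromethyl member's backwards add up to an exchange, whose energy is the methoxy member's reaction energy less the trifluoromethyl member's.

The shifts from M06-2X/def2-TZVP to ωB97M-V/def2-TZVP are +2.9 kcal/mol (the trifluoromethyl member) and +2.8 kcal/mol (the methoxy member); the difference reads +2.4 kcal/mol at M06-2X/def2-TZVP and +2.3 kcal/mol at ωB97M-V/def2-TZVP and so changes by 0.1 kcal/mol.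

For 329 counted pairs from 247 reactions of the class, the median shift of a reaction energy is 2.7 kcal/mol in size, the median change of a difference 0.2 kcal/mol; eight in ten differences change by 0.3 kcal/mol or less; a lower member can be named at M06-2X/def2-TZVP in 245 pairs: at ωB97M-V/def2-TZVP the same member is lower in 231, the other in none, and the call is too close in 14; this pair was itself counted for the class.

On a further pair from this class, no correction is applied: the difference at M06-2X/def2-TZVP is taken over at ωB97M-V/def2-TZVP, and eight times out of ten that misses by 0.3 kcal/mol or less; of the 245 ranked pairs the ranking survives in 231; for a single reaction energy the median shift is 2.7 kcal/mol: at least twice a difference's 0.2 kcal/mol; the 0.3 kcal/mol reflects how the differences scatter, not how accurate either level is.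

The rule, applied to this pair, misses by 0.1 kcal/mol, within the 0.3 kcal/mol allowed; the trifluoromethyl member stays the lower member, at M06-2X/def2-TZVP and at ωB97M-V/def2-TZVP.

How often such an estimate holds was counted on some computed cases of the class; for further cases it may hold less often.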